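What has to happen to the bonds in `Fc1c(F)c(F)c([N+:9]([CH-:4][CH:6]=[CH2:5])=[CH2:1])c(F)c1F>>Fc1c(F)c(F)c([N:9]2[CH:4]=[CH:6][CH2:5][CH2:1]2)c(F)c1F`, and what barrier do two kinds of calculation give for it on one set of geometries?

Start with the bond that has to be made: C1-C5 forms, joining the two carbon ends of the reactant. Three other bonds change their order: N9-C1 drops to a single bond, C6-C5 drops to a single bond, and C4-C6 rises to a double bond. As drawn, from left to right, this step is a 1,5-electrocyclisation of a C-vinyl azomethine ylide.

Now take the reactant atom by atom. Its centre is N9, which carries the formal positive charge and is bonded to three carbons. One of these belongs to a benzene ring with a fluorine atom on each of its five remaining carbons. C1 is a methylene end with two hydrogens, joined to N9 by the double bond. C4 carries the formal negative charge and one hydrogen, and it links N9 to C6. C6 carries one hydrogen and is double-bonded to C5, the other methylene end, which also has two hydrogens. The chain C1, N9, C4, C6, C5 thus has five atoms, and both of its ends bear hydrogen alone. The molecule as a whole is neutral, with its two formal charges on the neighbouring atoms N9 and C4.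

In the product the new C1-C5 bond closes a five-membered ring of N9, C4, C6, C5 and C1. N9 is neutral and has the fluorinated ring as its one substituent outside the new ring. C4 is neutral too, keeps its hydrogen and is double-bonded to C6, and C1 and C5 are neighbouring methylene groups of the ring.

Counted from the reactant at its lowest located minimum: electronic energies, gas phase, geometries from B3LYP-D3(BJ)/def2-SVP throughout. The barrier of this step: 9.0 kcal/mol at M06-2X/def2-TZVP; 8.0 kcal/mol at ωB97M-V/def2-TZVP; the move, -1.0 kcal/mol. In its class, 93 steps computed alike, the same change comes to -1.6 kcal/mol in the median and to between -2.4 kcal/mol and -1.4 kcal/mol in eight of ten: this step lies over the upper end of that span. The barrier at M06-2X/def2-TZVP with the class's median added came within 0.8 kcal/mol of the barrier at ωB97M-V/def2-TZVP in eight of ten or more of these steps: allow for as much on a next step of the class. For this step the sum is 7.4 kcal/mol and the barrier at ωB97M-V/def2-TZVP 8.0 kcal/mol: 0.6 kcal/mol apart, within the allowance; the allowance is the longer of the span's two sides, so a step beyond the span's nearer end can still lie within the allowance; with nothing added the two barriers lie 1.0 kcal/mol apart; this step is one of the 93 steps counted.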